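`CC(=O)[C:4](C)=[N+:3]=[N-:1].CCC[C:9]#[N:2]`

Student: What happens between this diazo compound and the cyano group, and how high is the climb?

Tutor: Begin with the ring of atoms in which the bonds change. It has five members, and you can read them off in turn: C4 to N3, N3 to N1, N1 to N2, N2 to C9, and C9 back to C4. The reaction as drawn is `CC(=O)[C:4](C)=[N+:3]=[N-:1].CCC[C:9]#[N:2]>>CCC[C:9]1=[N:2][N:1]=[N:3][C@:4]1(C)C(C)=O`. The step drawn here, read from left to right, is a 1,3-dipolar cycloaddition of a diazo compound to a cyano group.

Take the left side slowly. C4 carries a methyl group and a carbonyl group, and the carbonyl carbon bears a second methyl group. C4 is double-bonded to N3, which has a formal plus charge, and N3 is double-bonded to N1, which has a formal minus charge. In the other molecule, C9 carries a propyl chain and is triple-bonded to N2.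

Now compare the right side. Each end of the three-atom chain C4, N3, N1 takes one new bond: C4 bonds to C9 and N1 bonds to N2, so the two atoms of the cyano group are bridged across that chain. Two bonds form, C4-C9 and N1-N2. C4-N3 drops to a single bond. C9-N2, triple on the left, is double in the ring. The formal charges are gone, and C4 has four single bonds, to N3, C9, the methyl group and the carbonyl group.

At the transition state the carbonyl group on C4 is s-trans: its oxygen lies on the side of its bond to C4 away from the double bond C4-N3.

Before we follow the path, two conventions. Here the level is B3LYP-D3(BJ)/def2-SVP in the gas phase, energies are told in electronic energy and a barrier is measured from the complex of the two partners, save where something else is named. By bond order is meant the Wiberg bond order in the IAO basis, by charge the IAO charge.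

The path runs in one stage. Where does the transition state lie along it? 44% of the stretch of the path in which the bonds change lies before the transition state. Judged by how far the bond changes have come, the transition state is early.

How high is the climb from the complex? The calculation gives a barrier that comes to 30.8 kcal/mol above the complex of the two partners, in electronic energy at B3LYP-D3(BJ)/def2-SVP in the gas phase, and beside it stands a barrier that comes to 32.0 kcal/mol above the complex of the two partners, in electronic energy at ωB97M-V/def2-TZVP//B3LYP-D3(BJ)/def2-SVP in the gas phase.

How long are C4-C9 and N1-N2 close to the saddle point, and what are their bond orders? 51% into the stretch of the path in which the bonds change, the electronic energy at B3LYP-D3(BJ)/def2-SVP in the gas phase stands at 29.9 kcal/mol above the complex of the two partners; C4-C9 is 1.89 Å long (bond order 0.57), N1-N2 is 2.11 Å long (0.43).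

And what do C4-C9 and N1-N2 look like where the stretch of changing bonds runs out? 100% into that stretch the energy stands at 9.6 kcal/mol; C4-C9 is 1.53 Å long (bond order 0.94), N1-N2 is 1.54 Å long (0.96). From the point at 100% of that stretch the energy has 3.4 kcal/mol yet to fall to the minimum at the product end of the path. The step has a reaction energy of 6.2 kcal/mol between the minima at the two ends of the path, in electronic energy at B3LYP-D3(BJ)/def2-SVP in the gas phase.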